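A hydrogen hopping to its neighbour: that is what the forecaster thought on seeing `Nc1cocn1` beside `Nc1c[o+][c-][nH]1`. I take that as my start too and read the drawing atom by atom.

The labelled reaction is `Nc1co[cH:8][n:5]1>>Nc1c[o+][c-:8][nH:5]1`. C8 sits between the ring oxygen and the ring nitrogen N5. It carries H8. In the product the former H8 stands on N5, and C8 is drawn with a negative formal charge next to a positively charged oxygen. So two bonds change. C8-H8 breaks. N5-H8 forms. C8, N5 and H8 make a ring of three atoms at the saddle point. The amino group hangs on another ring carbon and keeps all its bonds.

Now the forecast. The forecaster pictured H8 bridging C8 and N5 while these two atoms stay bonded to each other. It reasoned that the carbon would have to give up its bond to hydrogen while the nitrogen lone pair would be only partly free to take H8. Such a shift should therefore cost a great deal, the forecaster argued. The forecaster held that the product would lie high above the starting ring, since a charge-separated carbene form would replace it. The forecaster inferred that the transition state should then look like the product. It expected the new bond to nitrogen to be already short and the old bond to carbon to be stretched. A late saddle point was the guess.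

I fix the end points of the two bonds. The calculation gives C8-H8 measuring 1.09 Å at the reactant end of the path, and it gives N5-H8 measuring 1.01 Å at the product end of the path. Where is H8 in between? The calculated saddle point has N5-H8 at 1.26 Å and C8-H8 at 1.31 Å at the transition state.

Lengths alone leave me wanting the bonding itself. One convention is needed: by bond order is meant the Wiberg bond order in the IAO basis, by charge the IAO charge. The calculation finds C8-H8 with a bond order of 0.46 at the transition state and N5-H8 with a bond order of 0.42. On progress, the two forming and breaking bonds have made 49% of their change in bond order on average. On the pair of bonds, at the transition state, C8-H8 and N5-H8 are about equally far along. On the course of the path, the path runs in one stage.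

What does H8 carry as it crosses? At the start the calculation assigns H8 with a charge of 0.16 e at the reactant end of the path, and at the top it assigns H8 with a charge of 0.28 e at the transition state. I look at the carbon as well: the calculation has C8 with a charge of 0.16 e at the reactant end of the path, then C8 with a charge of -0.03 e at the transition state.

Now the height. Another convention comes in here: what follows is electronic energy at B3LYP-D3(BJ)/def2-SVP in the gas phase wherever nothing else is named, with each barrier counted from the minimum at the reactant end of the path. For the climb the calculation gives a barrier of 76.0 kcal/mol in electronic energy above the minimum at the reactant end of the path at B3LYP-D3(BJ)/def2-SVP in the gas phase. For the whole step it gives a reaction energy of 33.8 kcal/mol in electronic energy between the minima at the two ends of the path at B3LYP-D3(BJ)/def2-SVP in the gas phase.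

I go through the guesses one at a time. On the bond to nitrogen: the blind forecast of 1.27 Å for N5-H8 at the transition state came out 0.01 Å too long, which counts as a hit. On the bond to carbon: the forecast of 1.38 Å for C8-H8 came out 0.07 Å too long, which counts as a hit. On the height: the blind forecast of 70.0 kcal/mol for the barrier in electronic energy above the minimum at the reactant end of the path at B3LYP-D3(BJ)/def2-SVP in the gas phase came out 6.0 kcal/mol too low. On the place of the saddle point along the path: the blind forecast that the transition state would be late does not hold: the transition state is central.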